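Start with the groups you can read off the drawing, here with its labels: `CCC(=O)[C@H:7]([CH:4]=[CH2:8])[N+:1](C)(C)[O-:2]>>CCC(=O)/[CH:7]=[CH:4]\[CH2:8][O:2][N:1](C)C`. As drawn, from left to right, this step is a [2,3]-Meisenheimer rearrangement of an allylic amine oxide. What sits on C7? You find one hydrogen, a ketone carbonyl carrying an ethyl group, the vinyl group of C4 and C8, and the nitrogen N1, and those four different partners make C7 a stereocentre. And N1? It carries two methyl groups and O2, with a formal positive charge on N1 and a formal negative charge on O2. At the other end of the vinyl group, C8 is a methylene end with two hydrogens. Now turn to the product. What is it? You have an ethyl ketone whose carbonyl carbon is bonded to C7, with C7 doubly bonded to C4; C8 is a methylene carrying O2, and O2 is bonded to N1, a neutral nitrogen with two methyl groups. Which bonds change? C8-O2 forms and C7-N1 breaks. C4-C7 rises to a double bond, and C8-C4 drops to a single bond. As drawn in the product, the carbonyl carbon and C8 stand on the same side of C4-C7. Barriers are told in electronic energy, at B3LYP-D3(BJ)/def2-SVP; as its zero a barrier has the reactant at its lowest located minimum; the geometries are those optimised in the gas phase, and a solvent model enters by single-point energies on them. For this step the calculation gives a barrier of 10.6 kcal/mol in a conductor-like polarizable continuum model of acetonitrile and of 10.1 kcal/mol in the SMD (solvation model based on density) continuum model of acetonitrile: a change of -0.5 kcal/mol. In the class as counted, 89 steps, the median shift of the barrier is -1.0 kcal/mol; eight of ten lie between -1.5 kcal/mol and -0.8 kcal/mol; this step belongs to those counted and lies above that span. Where a further step of this class comes in, to get the barrier in the SMD model of acetonitrile, take 1.0 kcal/mol off the one in the conductor-like model of acetonitrile; the margin that goes with the estimate is 0.5 kcal/mol, the span's greatest distance from the median; the margin is on the shift alone, not on how true either model is. On the present step 10.6 kcal/mol less 1.0 kcal/mol comes out at 9.6 kcal/mol; the calculation in the SMD model of acetonitrile gives 10.1 kcal/mol; the gap, 0.5 kcal/mol, lies inside the margin; with nothing taken off the gap would be the same, 0.5 kcal/mol; a step past the span's end nearer the median may still be inside the margin, which goes by the longer side. On the same geometries the more reliable ωB97M-V/def2-TZVP puts this step's gas-phase barrier 7.7 kcal/mol higher than B3LYP-D3(BJ)/def2-SVP does.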